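An amide nitrogen stands between the two reacting groups, with a carbonyl group on one side and a carbon-carbon double bond on the other: `C[C:2](N/[C:6](C)=[CH:8]/O)=[O:7]>>C[C@:2]12N[C@@:6]1(C)[C@H:8](O)[O:7]2`.

The steps classed with this one are steps that start from one molecule, taken from a public data set and computed anew; they share one pattern of bonds with it: a carbon-carbon bond forms, a carbon-oxygen bond forms, a carbon-carbon double bond becomes a single bond and a carbon-oxygen double bond becomes a single bond. The class takes in which changing bonds share an atom and leaves out all else in a structure; in size the members go up to 9 non-hydrogen atoms.

What does each reacting atom carry in the reactant? C2 is the amide carbonyl carbon: it holds O7 by a double bond and bears a methyl group and the nitrogen. C6 is the alkene carbon on that same nitrogen and bears a methyl group. C8, its partner in the double bond, bears a hydroxyl group and one hydrogen. The reactant is an enol as well as an amide.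

Which bonds change? Two bonds form: C2-C6 closes between the two carbons on the nitrogen, and C8-O7 joins the enol carbon to the carbonyl oxygen. C6-C8 drops to a single bond, and C2-O7 drops to a single bond. At the saddle point, the reacting atoms C2, C6, C8 and O7 make up a ring.

What is new in the product? It holds two rings that share the bond between C2 and C6: a three-membered ring through the nitrogen and a four-membered ring through O7 and C8. O7 now links C2 and C8, and C6 now bears C2 beside its methyl group.

Measured from the minimum at the reactant end of the path, the two barriers share one level, B3LYP-D3(BJ)/def2-SVP in the gas phase, which also gave geometries and harmonic frequencies; in this class one molecule passes through the saddle point. A barrier with zero-point energy is the electronic barrier plus the change in the energy that vibrations retain at absolute zero. For this step the calculation gives 79.7 kcal/mol in electronic energy and 78.1 kcal/mol with zero-point energy: its correction is -1.6 kcal/mol. Over 107 counted steps of the class: a median correction of -1.6 kcal/mol, -2.5 kcal/mol to -1.0 kcal/mol for four in five; this step's correction lies inside that range. An estimate for a further step of the class: its electronic barrier with 1.6 kcal/mol taken off, give or take 0.9 kcal/mol; at least four counted steps in five bear that out. Here: 78.1 kcal/mol with the median correction, 78.1 kcal/mol by the calculation: 0.0 kcal/mol apart, inside the margin.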